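Which bonds does this step make, which does it lose, and what stands on the reacting atoms? The reacting atoms carry their groups in plain view in the reaction as drawn: `COC(=O)C[C:8]#[N+:5][S-:6].C/[CH:1]=[CH:2]/CC#N>>COC(=O)C[C:8]1=[N:5][S:6][C@@H:2](CC#N)[C@@H:1]1C`. The step drawn here, read from left to right, is a 1,3-dipolar cycloaddition of a nitrile sulfide to an alkene. The left side holds two molecules. In `COC(=O)C[C:8]#[N+:5][S-:6]`, C8 is triply bonded to N5 and N5 is bonded to S6; the drawing puts a positive formal charge on N5 and a negative one on S6. C8 carries a methylene group, and that methylene group carries a methyl ester. In `C/[CH:1]=[CH:2]/CC#N`, C1 and C2 are the two ends of a trans double bond: C1 bears a methyl group, C2 a cyanomethyl group. The right side holds one molecule, `COC(=O)C[C:8]1=[N:5][S:6][C@@H:2](CC#N)[C@@H:1]1C`, with a five-membered ring made up of C8, N5, S6, C2 and C1. Two bonds are new: C8-C1 forms, joining the nitrile carbon to the alkene carbon with the methyl group, and S6-C2 forms, joining the sulfur to the alkene carbon with the cyanomethyl group. C8-N5 drops to a double bond. C1-C2 drops to a single bond. No bond between two of the labelled atoms is gone outright, and the product as drawn has no formal charges. C1 and C2 are stereocentres in the product. Each reaction energy is the difference between the separate, relaxed molecules of the two sides: what the product side has, less what the reactant side has; energies, geometries and harmonic frequencies alike come from B3LYP-D3(BJ)/def2-SVP, gas phase; the class is one in which two molecules become one; each species counts as an ideal gas at 1 atm, 298.15 K. The electronic reaction energy of this step, -49.2 kcal/mol, becomes -29.0 kcal/mol in free energy: the correction amounts to +20.2 kcal/mol. By itself the entropy term is +17.2 kcal/mol: of two molecules' translation and rotation only one molecule's is left in the product; the rest of the correction, +3.0 kcal/mol, is zero-point energy and thermal enthalpy. For the 22,021 computed steps of whatever class in which two molecules become one, the largest with 28 non-hydrogen atoms, around a median of +18.1 kcal/mol, four in five of the corrections lie from +16.1 kcal/mol to +19.7 kcal/mol; so a step of no known class is estimated by its electronic reaction energy plus 18.1 kcal/mol, with 2.0 kcal/mol as the margin. That count is mostly of cycloadditions, though, and a whole class of any kind can lie outside its margin, often at about 15 kcal/mol. In this class by itself 792 steps are counted: a median correction of +17.5 kcal/mol, with four in five from +16.2 kcal/mol to +18.8 kcal/mol; this step lies over that range. For a further step of the class: add 17.5 kcal/mol to its electronic reaction energy to obtain the one in free energy; margin 1.3 kcal/mol, that range's farthest reach from its median; the two margins come from how far the corrections scatter; the error of the level itself is in neither. On this step, by the count of molecules alone, -49.2 kcal/mol plus 18.1 kcal/mol gives -31.1 kcal/mol, 2.1 kcal/mol from the computed -29.0 kcal/mol: outside the count's margin of 2.0 kcal/mol. The class's rule yields -49.2 kcal/mol plus 17.5 kcal/mol, that is -31.7 kcal/mol, and leaves 2.7 kcal/mol to the computed -29.0 kcal/mol: outside the class's margin of 1.3 kcal/mol; here the coarser rule comes nearer.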